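`C/[N+:2]([CH2-:4])=[CH:7]/C.C[C:8](C)=[CH:3]CC#N`

The ring in which the bonds change holds five atoms: N2, C4 and C7 from one molecule, C3 and C8 from the other. The reaction as drawn is `C/[N+:2]([CH2-:4])=[CH:7]/C.C[C:8](C)=[CH:3]CC#N>>C[N:2]1[CH2:4][C:8](C)(C)[C@H:3](CC#N)[C@@H:7]1C`. As drawn, from left to right, this step is a 1,3-dipolar cycloaddition of an azomethine ylide to an alkene.

In `C/[N+:2]([CH2-:4])=[CH:7]/C`, N2 carries the formal positive charge and a methyl group. C4 is a methylene end with the formal negative charge, and C7 is tied to N2 by the drawn double bond and bears a methyl group. In `C[C:8](C)=[CH:3]CC#N`, the drawn double bond links C3 and C8. C8 bears two methyl groups, and C3 bears the cyanomethyl group. N2 stands between C4 and C7, and C3 and C8 are neighbours, so two new links between these pairs close a ring. The new bonds are C7-C3 and C4-C8. C7-N2 drops to a single bond, and C3-C8 drops to a single bond.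

The product `C[N:2]1[CH2:4][C:8](C)(C)[C@H:3](CC#N)[C@@H:7]1C` is a ring of five atoms with N2 as its one nitrogen. C8 has four carbon neighbours there, and C3 and C7 are drawn as stereocentres. The transition state in the calculation is exo, with cyanomethyl as the reference group on the alkene. The path has a single stage.

In the calculation, the level is B3LYP-D3(BJ)/def2-SVP in the gas phase, the energies are given in electronic energy and a barrier is counted from the complex of the two partners, unless something else is named. For what the bonds do along the path, the bond orders are of Wiberg's kind, in the IAO basis and the charges are IAO charges.

Where along the stretch does the transition state lie? 41% of the stretch of the path in which the bonds change lies before the transition state. The atoms to look at there are C7 and C3, then C4 and C8: the point at 41% of the stretch of the path in which the bonds change has an electronic energy at B3LYP-D3(BJ)/def2-SVP in the gas phase of 10.6 kcal/mol above the complex of the two partners, with 2.53 Å for C7-C3 (bond order 0.24), 2.42 Å for C4-C8 (0.27).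

How high does the transition state stand? The climb comes out as a 10.6 kcal/mol barrier at B3LYP-D3(BJ)/def2-SVP in the gas phase, in electronic energy, above the complex of the two partners. Beside it stands a 12.6 kcal/mol barrier at ωB97M-V/def2-TZVP//B3LYP-D3(BJ)/def2-SVP in the gas phase, in electronic energy, above the complex of the two partners.

How far have the forming bonds moved at that saddle point? The two forming bonds have made 27% of their change in bond order at the transition state, on average: by that measure (under 40% early, over 60% late) it is early; where it lies on the way, in per cent of the stretch, is another measure.

Then, for C7-C3 and C4-C8, the point at 99% of the stretch of the path in which the bonds change has an electronic energy at B3LYP-D3(BJ)/def2-SVP in the gas phase of 35.8 kcal/mol below the complex of the two partners, with 1.78 Å for C7-C3 (bond order 0.89), 1.65 Å for C4-C8 (0.92). The path goes on beyond the point at 99% of that stretch: the energy there is still 14.6 kcal/mol above the minimum at the product end of the path. The calculation finds a -50.4 kcal/mol reaction energy at B3LYP-D3(BJ)/def2-SVP in the gas phase, in electronic energy, between the minima at the two ends of the path.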